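`C/[CH:9]=[CH:8]\N.C=[CH:5][NH2:2]`

The question: what barrier does the calculation give for this step in two kinds of calculation, where does the step stand among the steps classed with it, and what allowance belongs to a next step of that class? One molecule, an aminopropene, bears a methyl group on C9 and an amino group on C8, the two ends of its carbon-carbon double bond; the other, aminoethene, bears the amino nitrogen N2 on C5, and C5 is doubly bonded to a methylene end. The reaction as drawn is `C/[CH:9]=[CH:8]\N.C=[CH:5][NH2:2]>>C=[CH:5][C@@H:9](C)[CH:8](N)[NH2:2]`. The steps classed with this one are steps that start from two molecules, taken from a public data set and computed anew; they share one pattern of bonds with it: a carbon-carbon bond forms, a carbon-nitrogen bond forms, a carbon-nitrogen bond breaks and a carbon-carbon double bond becomes a single bond. The sorting looks at the changing bonds and at which of them share an atom, at nothing beyond in the molecules; the members hold up to 10 non-hydrogen atoms. Here the carbon-carbon bond that forms is C9-C5, joining the methyl-bearing carbon of the aminopropene to the nitrogen-bearing carbon of aminoethene. The carbon-nitrogen bond that forms is C8-N2, which puts the nitrogen of aminoethene on the carbon that already bears an amino group. The carbon-nitrogen bond that breaks is N2-C5, and C8-C9 drops to a single bond. At the saddle point the reacting atoms C5, N2, C8 and C9 form a ring of four atoms. In the product C9 is a stereocentre bearing the methyl group, C8 and a vinyl group attached through C5, and C8 bears two amino groups. Barriers from the separated molecules, in electronic energy, in the gas phase, on geometries optimised at B3LYP-D3(BJ)/def2-SVP. This step's barrier is 62.0 kcal/mol at B3LYP/def2-SVP and 55.8 kcal/mol at B3LYP-D3(BJ)/def2-SVP: it moves by -6.2 kcal/mol. The class's own record, 217 steps computed alike: a median move of -7.1 kcal/mol, eight of ten from -9.3 kcal/mol to -5.9 kcal/mol: this step lies inside that span. Take the barrier at B3LYP/def2-SVP of a next step computed alike and add the median of its class; the barrier at B3LYP-D3(BJ)/def2-SVP should lie within 2.2 kcal/mol of that: it held in eight of ten or more of these steps. Left as it stands, this step's 62.0 kcal/mol at B3LYP/def2-SVP lies 6.2 kcal/mol from its barrier at B3LYP-D3(BJ)/def2-SVP; adding the median gives 54.9 kcal/mol and leaves 0.9 kcal/mol: within the allowance. This step is one of the 217 steps counted.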